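How high is the barrier for the step `S1C2(C[C@]3(CC[C@@H:4]([C@@]3(C)CC2)[CH2:1][O:8][C:3](=[O:5])C)OC(=O)C)SCCC1>>[OH:5][C:3](=[O:8])C.C(O[C@@]12[C@@](CCC3(C2)SCCCS3)(C)[C:4](CC1)=[CH2:1])(C)=O`, and how far have its bonds changed at the saddle point? This is a loss of acetic acid from an acetate.

In the reactant, the methylene carbon C1 is bonded to the ring carbon C4 and to O8 of an acetate group, and C4 carries H4. C3 is the carbonyl carbon of that acetate, and O5 is its carbonyl oxygen. C4 is also bonded to a quaternary ring carbon that bears a methyl group. The other acetate group and the sulfur ring are drawn unchanged on both sides. Between the two sides, O8-C1 breaks, C4-H4 breaks and O5-H4 forms, so the former H4 is bonded to O5 in the acetic acid. C3-O5 falls to a single bond, C3-O8 turns into a double bond, and C1-C4 rises to a double bond.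

How long are the three bonds that form or break at the transition state? For the two breaking bonds, the optimised structure shows an O8-C1 separation of 1.44 Å at the reactant end of the path and a C4-H4 distance of 1.09 Å at the start of the path. The calculation then has O5-H4 at 1.37 Å and O8-C1 at 2.04 Å and C4-H4 at 1.28 Å at the saddle. The acid formed has O5-H4 at 0.98 Å at the path's product end.

What bond orders go with these distances? Here, bond orders are Wiberg values, taken from GFN2-xTB. Among the bonds that form or break, the calculation yields O5-H4 with a bond order of 0.32 at the saddle, O8-C1 with a bond order of 0.30 and C4-H4 with a bond order of 0.46. Within the acetate unit and between the two alkene carbons stand C3-O5 with a bond order of 1.41, C3-O8 with a bond order of 1.49 and C1-C4 with a bond order of 1.40.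

What does this saddle point cost? The energies and structures are those of a neural network potential, OrbMol v2. The potential approximates ωB97M-V in def2-TZVPD. A small network trained on similar steps at the potential's target DFT level corrected each electronic energy. Here, the zero is the reactant-side minimum, in gas-phase electronic energy. The computation returns a barrier of 52.8 kcal/mol. The computed balance of the step is an energy of reaction of 7.3 kcal/mol between the two end minima, where the products remain together as one complex. One starting conformer lies behind the barrier. Zero-point energy is not part of the electronic energies, and a hydrogen moves in this step.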